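`c1ccc([N-:3][N+:4]#[CH:1])cc1.COC[CH:6]=[CH2:9]`

C1-C9 and N3-C6 are the two bonds to be made in `c1ccc([N-:3][N+:4]#[CH:1])cc1.COC[CH:6]=[CH2:9]>>COC[C@H:6]1[N:3](c2ccccc2)[N:4]=[CH:1][CH2:9]1`, and the drawing shows no bond broken outright. The step drawn here, read from left to right, is a 1,3-dipolar cycloaddition of a nitrile imine to an alkene. A sceptic reads the drawing atom by atom. In `c1ccc([N-:3][N+:4]#[CH:1])cc1` the chain runs from the phenyl ring through N3 and N4 to C1. N3 bears a formal minus charge and N4 a formal plus charge. C1 carries one hydrogen and is drawn with a triple bond to N4. In `COC[CH:6]=[CH2:9]` C6 carries the methoxymethyl group and C9 is the methylene end, and the two are joined by a double bond. On the right of the arrow, C1-N4 is drawn double and C9-C6 is drawn single. The drawn product `COC[C@H:6]1[N:3](c2ccccc2)[N:4]=[CH:1][CH2:9]1` holds a ring of five atoms: C6, N3, N4, C1 and C9. The phenyl ring stays on N3 and the methoxymethyl group stays on C6. N4 takes part in neither new bond: C1 and N3, the two ends of the chain, are the atoms that do. C1 joins the methylene end C9, and N3 joins C6, the carbon with the side chain.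

All of that is read off the drawing. Any claim on energy needs its terms named: energies are given in electronic energy at B3LYP-D3(BJ)/def2-SVP in the gas phase and a barrier is counted from the complex of the two partners, unless something else is named. Claims on bonds need theirs too: by bond order is meant the Wiberg bond order in the IAO basis. The path has a single stage.

So what of C1 and C9, and of N3 and C6, close to the reactant end: how far apart do they stand? At 3% of the stretch of the path in which the bonds change, the electronic energy at B3LYP-D3(BJ)/def2-SVP in the gas phase is 4.2 kcal/mol above the complex of the two partners, with C1-C9 at 2.73 Å (bond order 0.06), N3-C6 at 2.69 Å (0.05).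

How high is the barrier that the two partners have to pass? The calculation gives a barrier that comes to 7.4 kcal/mol above the complex of the two partners, in electronic energy at B3LYP-D3(BJ)/def2-SVP in the gas phase. Beside it stands a barrier that comes to 10.0 kcal/mol above the complex of the two partners, in electronic energy at ωB97M-V/def2-TZVP//B3LYP-D3(BJ)/def2-SVP in the gas phase.

Is that barrier placed toward the reactant end or the product end: where does the transition state lie? Early or late is judged here by the bond orders: on average the two forming bonds have come 22% of their way at the transition state (early under 40%, late over 60%), which makes it early; the place on the way, in per cent of the stretch, is a second measure.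

And C1-C9 and N3-C6 at a point further on: what lengths and bond orders do they have there? At 30% of the stretch of the path in which the bonds change, the electronic energy at B3LYP-D3(BJ)/def2-SVP in the gas phase is 7.4 kcal/mol above the complex of the two partners, with C1-C9 at 2.31 Å (bond order 0.26), N3-C6 at 2.48 Å (0.17). From the point at 30% of that stretch the energy has 65.9 kcal/mol yet to fall to the minimum at the product end of the path. The step carries a reaction energy that comes to -58.5 kcal/mol between the minima at the two ends of the path, in electronic energy at B3LYP-D3(BJ)/def2-SVP in the gas phase.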